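The forecaster's first thought on seeing `[NH+:3]1(CCCC1)[C@]([O-:5])(c1c(S(=O)(Nc2cccs2)=O)c(oc1C)C)OCC(F)(F)F.c1c[c:2]([nH:9]cc1)=[O:8]>>c1ccc(NS(=O)(=O)c2c(oc(c2[C@](OCC(F)(F)F)([N:3]2CCCC2)[OH:5])C)C)s1.c1[c:2]([n:9]ccc1)[OH:8]` was that the pyridone should bridge the two charged ends of the substrate. In kind, the step is a proton relay via 2-pyridone which converts a zwitterionic tetrahedral adduct into the neutral form.

What can be read off the drawing? The tetrahedral carbon of the substrate carries O5, N3, a trifluoroethoxy group and a furan ring. O5 bears the negative charge, and N3, in a five-membered ring, bears the positive charge and H3. In the pyridone, H9 sits on N9 and O8 is double-bonded to C2. Two bonds form, O5-H9 and H3-O8, and two break, N3-H3 and N9-H9.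

What would such a step cost? The forecaster reasoned that separated charges on atoms bonded to the same carbon should be very costly in the gas phase. It concluded that neutralising them should be strongly downhill. It argued that a step of this kind should have a low barrier. The forecaster pictured a short contact from H9 to O5 in the reactant. That contact should leave little geometric reorganisation to be done.

And where should H9 stand at the transition state? The forecaster reasoned that the bare alkoxide should be the strongest base present. It expected H9 beyond the centre towards O5 there, with O5-H9 shorter than N9-H9.

Each of these claims needs a number, and the height of the barrier comes first. OrbMol v2 (a neural network potential) produced energies and coordinates. The measure is gas-phase electronic energy, from the reactant-side minimum; in that minimum the molecules lie together as a single complex. The calculation shows a 3.7 kcal/mol barrier. The blind guess of 3.0 kcal/mol for the barrier came out 0.7 kcal/mol too low. The start is one located arrangement of the partners, in one conformer, which need not be the lowest.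

And how do the two sides of the step compare in energy? Here the computed structures give a reaction energy that comes to -2.5 kcal/mol from start to end of the path, with the products together as one complex. At this level, and between these complexes, the step is less downhill than the forecaster expected.

Now the geometry. Bond orders are Wiberg values, by GFN2-xTB. What has to be known about H3? The reactant has N3-H3 of length 1.04 Å at the reactant end of the path. The saddle point shows an N3-H3 separation of 1.08 Å in the transition structure, with N3-H3 with a bond order of 0.73. What about the oxygen on the other side of H3? The transition state has H3-O8 at 1.55 Å at the saddle, with H3-O8 with a bond order of 0.16. The product carries the former H3 on O8, with H3-O8 at 1.00 Å at the product end. The carbonyl bond of the pyridone deserves a check too, and the saddle point gives O8-C2 with a bond order of 1.41 at the saddle point.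

That leaves H9, and two distances have to be asked for. How is it held on the pyridone side? The reactant has N9-H9 measuring 1.05 Å at the reactant end of the path. The optimised saddle point shows N9-H9 with a bond order of 0.38 at the saddle point and an N9-H9 distance of 1.34 Å at the saddle point. The forecast of 1.32 Å for N9-H9 turned out 0.02 Å too short.

What about the oxygen that receives H9? In the product O5 bears the former H9, with an O5-H9 length of 0.99 Å at the path's product end. The transition state has O5-H9 with a bond order of 0.49 at the saddle and an O5-H9 distance of 1.16 Å at the transition state. The forecast of 1.18 Å for O5-H9 came out 0.02 Å too long. The potential approximates ωB97M-V/def2-TZVPD. To agree with DFT on similar steps, the energy of the saddle point was lowered by three tenths of a kcal/mol. Zero-point energy is left out of the electronic energies, while a hydrogen moves in this step.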